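What could the forecaster see, and what was hidden from it? It had the two drawn structures, `C[C@H:8](O)[N+:3]([O-:4])=[CH2:9]` and `C[CH:8](O)[O:4][N:3]=[CH2:9]`, the list of bonds that change, and the method to be used. It had no energy, no length and no bond order from any calculation.

What do the drawings alone say? In the reactant C8 is bonded to N3, and it also carries a methyl group and a hydroxy group. N3 bears a formal positive charge, O4 a formal negative one, and N3 is doubly bonded to the methylene carbon C9. In the product C8 sits on O4. C8-N3 breaks and C8-O4 forms, while N3 and O4 stay joined to each other on both sides of the arrow.

From there the forecaster reasoned that C8 would bridge N3 and O4 at the saddle point, partly attached to both. It expected such a shift to be costly, since C8 should give up its bond to nitrogen before oxygen returns anything like it. The forecaster pictured positive charge building on the migrating carbon, and it thought that the lone pair of the hydroxy oxygen would stabilise that charge. On the barrier, it reasoned that this help should pull the cost down but that a three-centre rearrangement would still be demanding. For the geometry it expected C8 to stand at roughly balanced distances from its two partners, with the bond to nitrogen expected to be the shorter of the two. The forecaster concluded that this near-balance should put the transition state centrally between the two ends.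

What has to be known before any of this can be weighed? The starting and finishing lengths come to hand as a frame. The optimised structures have C8-N3 at 1.53 Å at the reactant end of the path and C8-O4 at 1.44 Å at the product end of the path.

How long is the departing bond at the top of the path? The saddle point shows C8-N3 at 2.13 Å at the transition state. For that distance, the forecast of 2.05 Å for C8-N3 is 0.08 Å shorter than the calculated value and counts as a hit.

And the arriving one? There the calculation finds C8-O4 at 2.20 Å. The forecast of 2.10 Å for C8-O4 is 0.10 Å shorter than the calculated value and counts as a hit.

Lengths say where the atoms are; how much bonding is left between them is a separate question, and it needs a definition: by bond order is meant the Wiberg bond order in the IAO basis, by charge the IAO charge, at B3LYP-D3(BJ)/def2-SVP. In that measure the saddle point carries C8-N3 with a bond order of 0.24 at the transition state and C8-O4 with a bond order of 0.21. How much of each bond's journey is that? C8-N3 has made 72% of its change in bond order, whereas C8-O4 has made 17% of its change in bond order. One figure for the pair is also available: on average the two forming and breaking bonds stand at 44% of their change in bond order. As to where the saddle point lies between the ends, the blind forecast that the transition state would be central holds: the transition state is central.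

Does anything pause on the way? The path runs in one stage.

The question of height remains, and an energy means nothing until its convention is fixed: energies are given in electronic energy at M06-2X/def2-TZVP//B3LYP-D3(BJ)/def2-SVP in the gas phase, unless something else is named, and a barrier is counted from the minimum at the reactant end of the path. Between the two minima the computation yields a -9.9 kcal/mol reaction energy in electronic energy between the minima at the two ends of the path at M06-2X/def2-TZVP//B3LYP-D3(BJ)/def2-SVP in the gas phase. How high is the saddle point itself? The climb comes out as a 62.3 kcal/mol barrier in electronic energy above the minimum at the reactant end of the path at M06-2X/def2-TZVP//B3LYP-D3(BJ)/def2-SVP in the gas phase. Against this number, the blind forecast of 37.0 kcal/mol for the barrier in electronic energy above the minimum at the reactant end of the path at M06-2X/def2-TZVP//B3LYP-D3(BJ)/def2-SVP in the gas phase lies 25.3 kcal/mol under the calculated value.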